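Two bonds have to be made in `CC[N-:8]/[N+:2](C)=[N:6]/C.C[CH:7]=[CH2:9]>>CC[N:8]1[N:2](C)[N:6](C)[CH2:9][C@@H:7]1C`: N6-C9 and N8-C7. In the same step N6-N2 drops to a single bond and C9-C7 drops to a single bond. The step drawn here, read from left to right, is a 1,3-dipolar cycloaddition of an azimine to an alkene. The ethyl group stands on N8, which bears the formal negative charge; N2 bears the formal positive charge and a methyl group, and N6 carries a methyl group of its own. C7 carries the methyl group of the alkene, and C9 is its terminal carbon. The product closes a ring of five atoms through N8, N2, N6, C9 and C7. The transition state on this path is exo.

How high is the saddle point between these structures? In which kind of energy is that height stated, and from which starting point is it counted?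

A convention comes ahead of any figure: the setting, unless another is named: electronic energy, ωB97M-V/def2-TZVP//B3LYP-D3(BJ)/def2-SVP, the gas phase, with a barrier measured from the separated molecules. On that footing the calculation finds a 20.7 kcal/mol barrier in electronic energy above the separated molecules at ωB97M-V/def2-TZVP//B3LYP-D3(BJ)/def2-SVP in the gas phase.

What becomes of this figure as the bare electronic energy gives way to the other kinds of energy? The next entry is a 22.8 kcal/mol barrier in electronic energy with zero-point energy above the separated molecules at ωB97M-V/def2-TZVP//B3LYP-D3(BJ)/def2-SVP in the gas phase. Then comes a 21.8 kcal/mol barrier in enthalpy above the separated molecules at ωB97M-V/def2-TZVP//B3LYP-D3(BJ)/def2-SVP in the gas phase. The free energy of activation is the difference in Gibbs energy between the saddle point and the chosen starting point, at a stated temperature and standard state. For this step the computed value is a 35.9 kcal/mol barrier in free energy (harmonic, 1 atm) above the separated molecules at ωB97M-V/def2-TZVP//B3LYP-D3(BJ)/def2-SVP in the gas phase. With a different treatment of the low modes, the entry is a 36.1 kcal/mol barrier in free energy (low modes after Grimme, 1 atm) above the separated molecules at ωB97M-V/def2-TZVP//B3LYP-D3(BJ)/def2-SVP in the gas phase. With the standard state changed instead, the calculation has a 34.0 kcal/mol barrier in free energy (harmonic, 1 M) above the separated molecules at ωB97M-V/def2-TZVP//B3LYP-D3(BJ)/def2-SVP in the gas phase. With both changes in place, the entry is a 34.2 kcal/mol barrier in free energy (low modes after Grimme, 1 M) above the separated molecules at ωB97M-V/def2-TZVP//B3LYP-D3(BJ)/def2-SVP in the gas phase.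

The starting point is the remaining question, since the two partners can be counted apart or as the complex that they form. How far apart do these two zeros lie? Counted from the complex of the two partners the barrier in electronic energy at B3LYP-D3(BJ)/def2-SVP in the gas phase is 4.9 kcal/mol higher than counted from the separated molecules. One caution: in a basis of this size each partner borrows the other's basis functions once the two are close, which lowers the complex and the transition state by a few kcal/mol against the separated molecules (basis-set superposition). Now the complex becomes the zero for the count. From there the calculation places the saddle point at a 23.7 kcal/mol barrier in electronic energy above the complex of the two partners at ωB97M-V/def2-TZVP//B3LYP-D3(BJ)/def2-SVP in the gas phase. The free-energy count from that complex comes to a 28.3 kcal/mol barrier in free energy (harmonic, 1 atm) above the complex of the two partners at ωB97M-V/def2-TZVP//B3LYP-D3(BJ)/def2-SVP in the gas phase.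

Where does the step lead? The step has a reaction energy of -27.7 kcal/mol in electronic energy between the minima at the two ends of the path at ωB97M-V/def2-TZVP//B3LYP-D3(BJ)/def2-SVP in the gas phase. The path shows a reaction energy of -22.5 kcal/mol in electronic energy between the minima at the two ends of the path at B3LYP-D3(BJ)/def2-SVP in the gas phase.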